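In `CC(=O)OC[C:6]#[C:7][CH2:2][B:8]1OCCO1.[CH2:9]=[O:1]>>CC(=O)OC[C:6](=[C:7]=[CH2:2])[CH2:9][O:1][B:8]1OCCO1`, which bonds have to be made, which have to be broken, and what does each molecule bring to the step?

C6-C9 and B8-O1 have to be made, and C2-B8 has to be broken. The step drawn here, read from left to right, is a propargylboration of an aldehyde, in which the far end of the triple bond takes the carbonyl carbon over a ring of six.

Let us take the molecules one at a time. The first molecule on the left is an alkyne, with C6 and C7 joined by the triple bond. C7 carries C2, a methylene carbon, and C2 carries B8. The boron atom belongs to a five-membered ring, closed by two oxygens and an ethylene bridge, which makes this molecule a boronic ester of ethylene glycol. C6 carries a methylene group whose oxygen is the alcohol side of an acetate ester. The second molecule on the left is formaldehyde: O1 is double-bonded to C9, and C9 bears two hydrogens.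

On the right stands a single molecule, an allene that also holds a borate ester. C6-C7 drops from a triple to a double bond. C7-C2 rises to a double bond, and C2 is now a terminal methylene. O1-C9 drops to a single bond, and C9 is a methylene carbon between C6 and O1. C6 bears no hydrogen: its neighbours are C7, C9 and the methylene of the acetate arm. B8 passes from C2 to O1, and the boron atom is now bonded to three oxygens.

The energies are electronic, in the gas phase; each reaction energy is taken between the separate, relaxed molecules of the two sides; both levels are run on one set of geometries, from B3LYP-D3(BJ)/def2-SVP. At B3LYP-D3(BJ)/def2-SVP this step's reaction energy is -55.9 kcal/mol; at B3LYP-D3(BJ)/def2-TZVP it is -48.9 kcal/mol; that is a shift of +7.0 kcal/mol. For this class (48 counted steps), the median shift is +5.2 kcal/mol and eight of ten fall between +4.8 kcal/mol and +6.4 kcal/mol; this step, one of those counted, lies over that span. For a further step of this class, the reaction energy at B3LYP-D3(BJ)/def2-TZVP is estimated as the one at B3LYP-D3(BJ)/def2-SVP plus 5.2 kcal/mol, usually to within 1.2 kcal/mol, that span's farthest reach from its median; such a margin covers the move from one level to the other and says nothing of the error left at the second. For this step the rule yields -55.9 kcal/mol plus 5.2 kcal/mol, that is -50.7 kcal/mol, where B3LYP-D3(BJ)/def2-TZVP gives -48.9 kcal/mol, a gap of 1.8 kcal/mol, outside the margin; without the median shift the two values lie 7.0 kcal/mol apart.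

How often such an estimate holds was counted on some computed cases of the class; for further cases it may hold less often.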